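Question: how high is the barrier of the step below, and how does that number change with the level of theory and the medium?

In `CC[CH:1]=[C:5]=O.FC=[C:4]=[O:2]>>CC[C@H:1]1[C:5](=O)[O:2]/[C:4]1=C\F`, an ethyl group sits on C1 of the first ketene, and a fluorine sits on the carbon next to C4 of the second. C5 and C4 are the central ketene carbons, and O2 is the oxygen of the second ketene. The drawn product has a four-membered ring. C1-C4 forms and C5-O2 forms, while C1-C5 drops to a single bond and C4-O2 drops to a single bond. The fluorine-bearing carbon stays outside the ring, doubly bonded to C4, and C5 keeps its own oxygen as a carbonyl.

The step drawn here, read from left to right, is a [2+2] cycloaddition of two ketenes to a 4-alkylidene beta-lactone (the diketene type).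

From the structures one would expect the ethyl group to raise the electron density at C1 and make it a good donor toward C4. The forecaster reasoned that fluorine should pull density from C4 and make it a better acceptor. It also expected the lone pairs of O2 to stay available for attack on C5. The forecaster judged that this match of the two groups should ease the barrier. Trading two pi bonds for two sigma bonds should release energy. The forecaster reasoned that the new ring and the lost ketene stabilization would take part of that gain back.

Unless something else is named, an energy here is an electronic energy at ωB97M-V/def2-TZVP on geometries from B3LYP-D3(BJ)/def2-SVP in the gas phase, and a barrier is counted from the separated molecules.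

The climb to the saddle point comes out as an 8.2 kcal/mol barrier in electronic energy above the separated molecules at ωB97M-V/def2-TZVP//B3LYP-D3(BJ)/def2-SVP in the gas phase. The blind forecast of 26.0 kcal/mol for the barrier in electronic energy above the separated molecules at ωB97M-V/def2-TZVP//B3LYP-D3(BJ)/def2-SVP in the gas phase lies 17.8 kcal/mol over the calculated value.

For the whole step, the calculation arrives at a reaction energy of -42.0 kcal/mol in electronic energy between the separate, relaxed molecules of the two sides at ωB97M-V/def2-TZVP//B3LYP-D3(BJ)/def2-SVP in the gas phase. On the energy of the two sides, the blind forecast of -24.0 kcal/mol for the reaction energy in electronic energy between the separate, relaxed molecules of the two sides at ωB97M-V/def2-TZVP//B3LYP-D3(BJ)/def2-SVP in the gas phase lies 18.0 kcal/mol over the calculated value.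

What does the choice of level do to the barrier? On the geometries optimised at B3LYP-D3(BJ)/def2-SVP, the saddle point's and those of the minima on both sides, the barrier in electronic energy above the separated molecules in the gas phase comes to 7.6 kcal/mol at B3LYP-D3(BJ)/def2-SVP, 8.5 kcal/mol at M06-2X/6-31G(d), 4.1 kcal/mol at PBE0-D3(BJ)/def2-SVP, 7.9 kcal/mol at ωB97X-D/6-311+G(d,p) and 8.2 kcal/mol at ωB97M-V/def2-TZVP.

Taking the levels in turn, set against B3LYP-D3(BJ)/def2-SVP, M06-2X/6-31G(d)//B3LYP-D3(BJ)/def2-SVP moves the barrier, counted from the separated molecules, by 1.0 kcal/mol, which counts as about the same, both in electronic energy in the gas phase. The next comparison is this one: set against B3LYP-D3(BJ)/def2-SVP, ωB97X-D/6-311+G(d,p)//B3LYP-D3(BJ)/def2-SVP moves the barrier, counted from the separated molecules, by 0.4 kcal/mol, which counts as about the same, both in electronic energy in the gas phase. One further level remains: set against B3LYP-D3(BJ)/def2-SVP, PBE0-D3(BJ)/def2-SVP//B3LYP-D3(BJ)/def2-SVP lowers the barrier, counted from the separated molecules, by 3.4 kcal/mol, both in electronic energy in the gas phase.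

Last comes the medium, where going from the gas phase to a conductor-like polarizable continuum model of acetonitrile at B3LYP-D3(BJ)/def2-SVP, in electronic energy, lowers the barrier, counted from the separated molecules, by 8.5 kcal/mol. Alongside that result, going from the gas phase to the SMD (solvation model based on density) continuum model of acetonitrile at B3LYP-D3(BJ)/def2-SVP, in electronic energy, lowers the barrier, counted from the separated molecules, by 8.8 kcal/mol.

The second solvent is treated in the same two ways. In the first, going from the gas phase to a conductor-like polarizable continuum model of toluene at B3LYP-D3(BJ)/def2-SVP, in electronic energy, lowers the barrier, counted from the separated molecules, by 4.4 kcal/mol. In the second, going from the gas phase to the SMD (solvation model based on density) continuum model of toluene at B3LYP-D3(BJ)/def2-SVP, in electronic energy, lowers the barrier, counted from the separated molecules, by 3.9 kcal/mol.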